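Bonds to make and break, read off the drawing: `C[C:3]#[N+:8][CH2-:7].COc1ccccc1[C:4]#[C:2]C>>COc1ccccc1[C:4]1=[C:2](C)[C:3](C)=[N:8][CH2:7]1`.

The step drawn here, read from left to right, is a 1,3-dipolar cycloaddition of a nitrile ylide to an alkyne.

Two bonds to make: C3-C2 and C7-C4, each joining an end of the ylide to an end of the alkyne. Nothing is cut outright, as drawn: no atom leaves its partner. The multiple bonds are what differ between the two sides. C3-N8 is triple on the left and double on the right, and C2-C4 is triple on the left and double on the right.

The ylide, `[CH2-:7][N+:8]#[C:3]C`, is a chain of C3, N8 and C7. C3 carries a methyl group. N8 holds the formal positive charge. C7 is a methylene end with the formal negative charge.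

The alkyne, `C[C:2]#[C:4]c1ccccc1OC`, has C2 and C4 as the carbons of its triple bond. C2 carries a methyl group. C4 carries a benzene ring, and that ring has a methoxy group ortho to the point of attachment.

The right side is one neutral molecule, `COc1ccccc1[C:4]1=[C:2](C)[C:3](C)=[N:8][CH2:7]1`, with a five-membered ring that contains one nitrogen. The ring reads C7, C4, C2, C3, N8 in order, closing from N8 back to C7. C7 is now a ring methylene with no formal charge. The neighbouring ring carbons C2 and C3 each bear a methyl group, and the methoxy-substituted benzene ring stands on C4.

The comparison is of electronic energies in the gas phase; the geometries come from B3LYP-D3(BJ)/def2-SVP and stay the same at both levels; each reaction energy is taken between the separate, relaxed molecules of the two sides.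

At B3LYP/def2-SVP this step's reaction energy is -82.0 kcal/mol; at B3LYP-D3(BJ)/def2-SVP it is -91.3 kcal/mol: a shift of -9.3 kcal/mol.

Among the 296 steps counted for this class, the shift has a median of -7.3 kcal/mol, eight of ten from -9.4 kcal/mol to -5.8 kcal/mol; this step is among those counted and lies inside that span.

Given a further step of the class, the class's rule gives its reaction energy at B3LYP-D3(BJ)/def2-SVP as the one at B3LYP/def2-SVP less 7.3 kcal/mol, with a margin of 2.1 kcal/mol, as far as that span reaches from the median; the margin tells how well the one level can stand in for the other in this class, not how accurate either is.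

For this step the rule yields -82.0 kcal/mol less 7.3 kcal/mol, that is -89.3 kcal/mol; the value computed at B3LYP-D3(BJ)/def2-SVP is -91.3 kcal/mol; the difference, 2.0 kcal/mol, is inside the margin.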